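The bonds to name in `C1CCN(CC(=O)N(C[CH:7]=[CH2:4])c2c(OC)ccc(CN)[c:3]2)C(=O)[C@H](C1)NC(c1ccc(cc1)-c1ccccc1)=O>>O=C1[C@H](CCCCN1CC(=O)N1C[CH:7][CH2:4][c:3]2c(CN)ccc(c21)OC)NC(c1ccc(-c2ccccc2)cc1)=O` are C4-C3 and C4-C7. C4-C3 forms, and C4-C7 falls to a single bond; none is drawn as breaking.

This is a six-membered ring closure by an aryl radical onto an allyl group.

What sits on the reacting atoms? C3 is a ring carbon that carries the radical centre and bears no hydrogen. One of its ring neighbours holds the aminomethyl group, and the other holds the nitrogen. That nitrogen bears the allyl group and a carbonyl group. C7 is the inner carbon of the double bond, joined to the methylene on nitrogen, and C4 is the terminal methylene.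

Which carbon of the double bond does C3 meet? As drawn, it meets C4. In the product, C7 carries the unpaired electron and C3 belongs to a new ring that also holds C4 and C7.

How close do C3 and C4 stand at the transition state? The computation gives a C4-C3 distance of 2.36 Å in the transition state, beside C4-C3 of length 1.51 Å at the path's end.

What happens to the double bond between C4 and C7 across these structures? The optimised geometries carry C4-C7 at 1.33 Å at the start of the path, C4-C7 at 1.34 Å at the transition state and C4-C7 at 1.49 Å at the product end of the path.

Now the energies. For these, barriers start from the minimum at the start of the path, as gas-phase electronic energy. Behind the energies and coordinates stands a neural network potential, OrbMol v2.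

How high is the climb to this transition state? This step has a 2.5 kcal/mol barrier. One starting conformer stands behind the barrier.

And what is the balance between reactant and product? The calculation gives a -39.9 kcal/mol reaction energy from the first minimum to the last. The potential approximates ωB97M-V/def2-TZVPD.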